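`FC(F)(F)[CH:7]=[CH2:2].C1CCC([C:4](=[O:5])[O:3][OH:6])C1>>FC(F)(F)[C@H:7]1[CH2:2][O:6]1.C1CCC([C:4]([OH:5])=[O:3])C1`

`N#CC[CH:7]=[CH2:2].C1CCC([C:4](=[O:5])[O:3][OH:6])C1>>N#CC[C@@H:7]1[CH2:2][O:6]1.C1CCC([C:4]([OH:5])=[O:3])C1`

Taken from left to right as drawn, each of the two reactions is an epoxidation of an alkene by a peracid (the Prilezhaev reaction).

The trifluoromethyl member and the cyanomethyl member share one partner on the left-hand side, the peracid that carries a cyclopentane ring on C4, and both give the same carboxylic acid on the right-hand side. The other partner on the left-hand side is in each case a terminal alkene, with C2 as its methylene end and C7 as its substituted carbon. On the right-hand side, that alkene has become an epoxide, a three-membered ring of two carbons and one oxygen.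

Three bonds stand on the right-hand side that are absent from the left-hand side: C2-O6 and C7-O6, which close the ring, and H6-O5, the hydroxyl bond of the acid. Two bonds are gone: O6-H6 and the peroxide bond O6-O3. C2-C7 drops to a single bond. C4-O5 drops to a single bond, and O3-C4 rises to a double bond.

One group is changed from one member to the other, and it stands on C7. In the trifluoromethyl member, C7 carries a carbon with three fluorine atoms; in the cyanomethyl member, it carries a methylene carbon that bears the cyano group, so this methylene carbon lies between C7 and the cyano group. On the left-hand side the group is attached to an alkene carbon, on the right-hand side to a ring carbon of the epoxide: on each side it stands directly on an atom whose bonds change.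

What is compared throughout is the electronic reaction energy at B3LYP-D3(BJ)/def2-SVP; the structures of reactants and products were optimised once, in the gas phase, and both media use them; for both members the reaction energy is taken between the separate, relaxed molecules of the two sides, right-hand side less left-hand side; two reaction energies within 1.0 kcal/mol of each other are too close to call; otherwise the more negative one is named as the lower.

In the gas phase the reaction energy of the trifluoromethyl member is -46.2 kcal/mol and that of the cyanomethyl member -47.1 kcal/mol; the two differ by 0.9 kcal/mol: too close to call.

For the reaction energy in a conductor-like polarizable continuum model of toluene the calculation returns -47.4 kcal/mol for the trifluoromethyl member and -48.6 kcal/mol for the cyanomethyl member; the two differ by 1.2 kcal/mol, with the cyanomethyl member the lower.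

On paper, the cyanomethyl member's reaction forwards and the trifluoromethyl member's backwards add up to an exchange, whose energy is the cyanomethyl member's reaction energy less the trifluoromethyl member's.

Putting the conductor-like model of toluene in place of the gas phase shifts the trifluoromethyl member's reaction energy by -1.2 kcal/mol and the cyanomethyl member's by -1.5 kcal/mol; the difference between the two changes by 0.3 kcal/mol, from -0.9 kcal/mol to -1.2 kcal/mol.

In this class, where 570 pairs of 412 reactions are counted, a reaction energy shifts by 1.5 kcal/mol in the median, a difference by 0.2 kcal/mol (sizes only); eight in ten differences change by 0.5 kcal/mol at most; of 314 pairs with a lower member in the gas phase, that member is still the lower in the conductor-like model of toluene in 302, the other one in none, and the call is too close in 12; the pairs counted for the class include this pair.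

If a further pair from the class is to be judged, estimate the difference in the conductor-like model of toluene by the one in the gas phase; eight times out of ten the two lie within 0.5 kcal/mol; in 302 of the 314 ranked pairs the lower member stays the same; a difference changes by 0.2 kcal/mol in the median, a reaction energy on its own shifts by 1.5 kcal/mol: at least twice as much; the accuracy of the continuum model is not what these counts test.

This pair's own difference changes by 0.3 kcal/mol between the two settings, within the rule's 0.5 kcal/mol; no ranking can be given in the gas phase; in the conductor-like model of toluene the cyanomethyl member is the lower.

How often such an estimate holds was counted on some computed cases of the class; for further cases it may hold less often.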